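Notes to self on the furan aldehyde pair. Start from the drawing of the hydrogen member: `[CH2:3]=[CH:1][CH:2]=[CH2:5].c1coc(C[CH:6]=[O:9])c1>>c1coc(C[C@H:6]2[CH2:3][CH:1]=[CH:2][CH2:5][O:9]2)c1`. The partner `c1coc(C[CH:6]=[O:9])c1` is an aldehyde: C6 is the carbonyl carbon, O9 is its oxygen, and C6 carries a methylene group with a furan ring on it. The diene `[CH2:3]=[CH:1][CH:2]=[CH2:5]` has bare methylene ends at C3 and C5, with C1 and C2 between them. C3-C6 forms at one end and C5-O9 forms at the other, so two new bonds close a six-membered ring with oxygen in it. Around that ring, C6-O9 drops to a single bond, C3-C1 and C2-C5 drop to single bonds, and C1-C2 rises to a double bond.

The acetoxy member changes one thing: its diene is `CC(=O)O/[CH:5]=[CH:2]/[CH:1]=[CH2:3]`. The acetoxy group stands on C5 in place of a hydrogen, directly on an atom that gains a bond, and it is attached through oxygen. The aldehyde partner stays as it was.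

From the structures one would expect the acetoxy oxygen to push electron density through the diene toward C3. That terminus would then meet C6, the electrophilic end of the carbonyl. The same oxygen should also stabilize positive character developing at C5. The forecaster reasoned that the group's inductive pull would partly offset its push. The forecaster concluded that the acetoxy member would have the lower barrier and guessed a size for the gap.

Energies are given in electronic energy at ωB97M-V/def2-TZVP//B3LYP-D3(BJ)/def2-SVP in the gas phase and a barrier is counted from the separated molecules, unless something else is named. On the order of the two members: the blind forecast that the acetoxy member would have the lower barrier holds: the barrier in electronic energy above the separated molecules at ωB97M-V/def2-TZVP//B3LYP-D3(BJ)/def2-SVP in the gas phase for the hydrogen member, 24.7 kcal/mol, is higher than that for the acetoxy member, 18.7 kcal/mol. The blind forecast of 3.0 kcal/mol for the gap by which the acetoxy member would lie below the other, both barriers taken in electronic energy above the separated molecules at ωB97M-V/def2-TZVP//B3LYP-D3(BJ)/def2-SVP in the gas phase, came out 3.0 kcal/mol too small. In the calculation, the barrier in electronic energy above the separated molecules at ωB97M-V/def2-TZVP//B3LYP-D3(BJ)/def2-SVP in the gas phase of the acetoxy member lies 6.0 kcal/mol below that of the hydrogen member.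

Now each member's transition state, where the reacting atoms form a ring of six atoms, exo. The bond orders are of Wiberg's kind, in the IAO basis, at B3LYP-D3(BJ)/def2-SVP. The group stands on C5. The next bond to ask about is C5-O9, which closes onto that carbon. The share of its change in bond order that C5-O9 has made at the transition state of the hydrogen member, 36%, is larger than that at the transition state of the acetoxy member, 29%. Then C3-C6, the new bond at the other end of the diene. The two members are about the same in the mean share of their change in bond order that the two forming bonds have made and the share of its change in bond order that C3-C6 has made, all at the transition state. At the transition state of the acetoxy member, C3-C6 is further along than C5-O9.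

How evenly do the two forming bonds change? The synchronicity at the transition state of the acetoxy member, 0.74, is smaller than that at the transition state of the hydrogen member, 0.86.

The step ends at `C1=CC[C@H](Cc2ccco2)OC1` for the hydrogen member and at `CC(=O)O[C@@H]1C=CC[C@@H](Cc2ccco2)O1` for the acetoxy member. The reaction energy in electronic energy between the separate, relaxed molecules of the two sides at ωB97M-V/def2-TZVP//B3LYP-D3(BJ)/def2-SVP in the gas phase for the hydrogen member, -29.4 kcal/mol, is higher than that for the acetoxy member, -35.7 kcal/mol. Back at the barriers, the barrier in electronic energy above the separated molecules at B3LYP-D3(BJ)/def2-SVP in the gas phase for the acetoxy member, 13.4 kcal/mol, is lower than that for the hydrogen member, 19.4 kcal/mol.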